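Which of the two ring closures open to `C[N-][N+]#CC(F)(F)F` and `CC#CCO` has the lower barrier, and how do their transition states compare?

Start with the structures as drawn. In `C[N-:7][N+:4]#[C:8]C(F)(F)F` the three-atom chain runs from N7, which carries a methyl group, through N4 to C8, which carries the trifluoromethyl group. In `C[C:5]#[C:9]CO` the triple bond joins C5, which carries a methyl group, to C9, which carries the hydroxymethyl group. Each end of the chain must bond to one carbon of the triple bond, and two pairings exist.

Path 2 joins C8 to C9 and N7 to C5: `C[N-:7][N+:4]#[C:8]C(F)(F)F.C[C:5]#[C:9]CO>>C[n:7]1[n:4][c:8](C(F)(F)F)[c:9](CO)[c:5]1C`. In this path C8-C9 and N7-C5 form. Path 1 exchanges the two carbons: `C[N-:7][N+:4]#[C:8]C(F)(F)F.C[C:5]#[C:9]CO>>C[n:7]1[n:4][c:8](C(F)(F)F)[c:5](C)[c:9]1CO`. Here C8-C5 and N7-C9 form. Both products are rings of five atoms. On path 2 the trifluoromethyl group on C8 stands beside the hydroxymethyl group on C9, and the methyl group on C5 stands beside the methyl group on N7. On path 1 the trifluoromethyl group on C8 stands beside the methyl group on C5, and the hydroxymethyl group on C9 stands beside the methyl group on N7.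

From the structures alone the forecaster reasoned that the trifluoromethyl group would leave the chain electron poor at C8. It reasoned that the filled pi orbital of the triple bond would then be the decisive partner. The forecaster expected that the methyl group would act as a mild donor and that the hydroxymethyl group would act as a mild acceptor. It reasoned that this orbital would be polarized toward C5 (probably a mistake, since a donor on C5 usually polarizes it toward the far carbon, C9), and that C8 should prefer C5 on that account. A weak contact between the hydroxyl group and the approaching N7 should add a little stabilisation on path 1. Path 2 would put the trifluoromethyl group beside the larger hydroxymethyl group, and the forecaster judged that slightly worse. The forecaster expected that path 1 would have the lower barrier.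

What follows is electronic energy at ωB97M-V/def2-TZVP on geometries from B3LYP-D3(BJ)/def2-SVP in the gas phase wherever nothing else is named, with each barrier counted from the separated molecules. As to the two barriers, the blind forecast that path 1 would have the lower barrier does not hold: the barrier in electronic energy above the separated molecules at ωB97M-V/def2-TZVP//B3LYP-D3(BJ)/def2-SVP in the gas phase on path 1, 8.5 kcal/mol, and that on path 2, 8.5 kcal/mol, are about the same.

The next question is what the two transition states look like. At each of them the reacting atoms form a ring of five atoms. By bond order is meant the Wiberg bond order in the IAO basis, at B3LYP-D3(BJ)/def2-SVP. On path 2 the calculation finds C8-C9 at 2.34 Å and N7-C5 at 2.48 Å at the transition state of path 2. In the same structure, C8-C9 has made 16% of its change in bond order, and N7-C5 has made 13% of its change in bond order. Taking the two new bonds of this path side by side, C8-C9 and N7-C5 are about equally far along at the transition state of path 2.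

Path 1 has the other pairing, and its optimised structure shows C8-C5 at 2.33 Å and N7-C9 at 2.48 Å at the transition state of path 1. Turning to the bond orders of this structure, C8-C5 has made 17% of its change in bond order, and N7-C9 has made 13% of its change in bond order. For this pair of bonds, at the transition state of path 1, C8-C5 and N7-C9 are about equally far along. On the position along the path, the transition state is early in both paths.

Now the verdict on the two barriers. The gap between them settles the matter: the barrier in electronic energy above the separated molecules at ωB97M-V/def2-TZVP//B3LYP-D3(BJ)/def2-SVP in the gas phase of path 2 and that of path 1 lie 0.0 kcal/mol apart, which counts as about the same. Path 2 and path 1 lie too close to name a winner.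

One further pair of barriers comes with the geometries themselves: the barrier in electronic energy above the separated molecules at B3LYP-D3(BJ)/def2-SVP in the gas phase on path 1, 3.8 kcal/mol, and that on path 2, 3.7 kcal/mol, are about the same. Last comes the comparison of the two products: the reaction energy in electronic energy between the separate, relaxed molecules of the two sides at ωB97M-V/def2-TZVP//B3LYP-D3(BJ)/def2-SVP in the gas phase on path 1, -117.7 kcal/mol, and that on path 2, -118.5 kcal/mol, are about the same.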